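The 4-methoxyphenyl member is drawn as `COc1ccc([C:7]2=[CH:3][CH2:2][S:5](=O)(=O)[CH2:1]2)cc1>>COc1ccc([C:7]([CH:3]=[CH2:2])=[CH2:1])cc1.O=[S:5]=O`, and the hydrogen member as `O=[S:5]1(=O)[CH2:2][CH:3]=[CH:7][CH2:1]1>>O=[S:5]=O.[CH2:2]=[CH:3][CH:7]=[CH2:1]`. As drawn, from left to right, either reaction is a cheletropic loss of sulfur dioxide from a 3-sulfolene to a diene.

What stays the same in both reactions is the ring and the way it opens. Each reactant is a ring of five atoms, running S5, C2, C3, C7, C1 and back to S5. S5 bears two oxygen atoms, C2 and C1 are the methylene carbons bonded to it, and C3 and C7 are joined by the double bond of the ring. Two bonds break, C2-S5 and C1-S5, and the drawing has no bond forming between atoms that were apart. Within the chain of four carbons that remains, C2-C3 rises to a double bond, C7-C1 rises to a double bond, and C3-C7 drops to a single bond. S5 departs with its two oxygen atoms as sulfur dioxide, a product of each reaction.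

The two members differ at one position, C7. In the hydrogen member C7 bears a hydrogen atom; in the 4-methoxyphenyl member it bears a benzene ring with a methoxy group para to the point of attachment. C7 has no bond to sulfur and keeps all its neighbours. It stands next to C1, whose bond to S5 breaks, and it is an atom of both C3-C7 and C7-C1. The hydrogen member gives butadiene, and the 4-methoxyphenyl member gives the same chain of four carbons with its group on C7.

No structure is optimised anew for the other kind of energy: geometries and harmonic frequencies are those of B3LYP-D3(BJ)/def2-SVP; either member's barrier starts from the reactant at its lowest located minimum; two barriers that lie 1.0 kcal/mol or less apart count as too close to call; every barrier below is computed at B3LYP-D3(BJ)/def2-SVP in the gas phase; 298.15 K and 1 atm, ideal gas, are the conditions of the free energies. In electronic energy, the 4-methoxyphenyl member has a barrier of 20.1 kcal/mol and the hydrogen member one of 19.3 kcal/mol, a gap of 0.8 kcal/mol: too close to call. The 4-methoxyphenyl member's barrier stands at 17.9 kcal/mol and the hydrogen member's at 16.6 kcal/mol in free energy; between the two lies a gap of 1.3 kcal/mol, the hydrogen member being the lower. Between electronic energy and free energy the two barriers move by -2.2 kcal/mol (the 4-methoxyphenyl member) and -2.7 kcal/mol (the hydrogen member); the gap, the hydrogen member's barrier less the 4-methoxyphenyl member's, goes from -0.8 kcal/mol to -1.3 kcal/mol: a move of 0.5 kcal/mol. With 397 pairs of 293 reactions of this class counted, 2.5 kcal/mol is the median size of a barrier's move and 0.4 kcal/mol that of a gap's; eight of ten gaps move by 1.2 kcal/mol or less; of the 225 pairs whose gap is called in electronic energy, the order is kept in free energy by 179, turned round by none and too close to call for 46; this pair is one of those counted. With a further pair of the class in view, take the gap in electronic energy as the estimate of the gap in free energy, usually to within 1.2 kcal/mol; against a gap's 0.4 kcal/mol, a barrier's own median move is 2.5 kcal/mol: twice as much or more; none of these numbers says how accurate the harmonic treatment is. This pair's own move of the gap, 0.5 kcal/mol, lies within the 1.2 kcal/mol of eight in ten; and an order that cannot be called in electronic energy is called in free energy: the lower barrier is the hydrogen member's.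

How often such an estimate holds was counted on some computed cases of the class; for further cases it may hold less often.

Outside that comparison, on the same geometries, the more reliable ωB97M-V/def2-TZVP gives electronic barriers of 34.2 kcal/mol for the 4-methoxyphenyl member and 33.4 kcal/mol for the hydrogen member.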